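`C[S@+:7]([CH2:9][C:6](C1CCC1)=[CH2:1])[CH2-:5]`

In the reactant the sulfur S7 carries a formal positive charge and three carbon groups: a methyl group, the methylene C5, which bears the formal negative charge, and the methylene C9, which links S7 to the alkene carbon C6. Next to C9, the carbon C6 bears a cyclobutyl group, a carbon ring of four atoms, and a double bond to the terminal methylene C1. The step as drawn is `C[S@+:7]([CH2:9][C:6](C1CCC1)=[CH2:1])[CH2-:5]>>C[S:7][CH2:5][CH2:1][C:6](C1CCC1)=[CH2:9]`. As drawn, from left to right, this step is a [2,3]-sigmatropic rearrangement of an allylic sulfonium or ammonium ylide.

Along the chain of the reactant, C5 is joined to S7, S7 to C9, C9 to C6 and C6 to C1, which places the charged carbon C5 at one end of the chain and the alkene end C1 at the other. The bond C1-C5 forms between these two ends, and C9-S7 breaks in the same step. C6-C9 rises to a double bond, and C1-C6 drops to a single bond. At the saddle point S7, C5, C1, C6 and C9 form a ring of five atoms. The methyl group on S7 and the cyclobutyl group on C6 stand on both sides of the arrow, and none of their bonds is among those that change. The product carries no formal charges: its new carbon-carbon bond joins C5 to C1, S7 is a neutral sulfide sulfur bearing the methyl group and C5, and C9 is now the terminal methylene of the alkene.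

Gas phase, electronic energies, barriers from the reactant at its lowest located minimum; the geometries come from B3LYP-D3(BJ)/def2-SVP. Between M06-2X/def2-TZVP and ωB97M-V/def2-TZVP this step's barrier moves by +0.9 kcal/mol: from 6.8 kcal/mol to 7.7 kcal/mol. Over 31 steps of the class, computed alike, that change has a median of +1.0 kcal/mol; its middle eight tenths run from +0.5 kcal/mol to +1.5 kcal/mol: this step lies inside that span. For a next step of this class computed alike: add the class's median to the barrier at M06-2X/def2-TZVP and allow for 0.5 kcal/mol: in eight of ten or more of these steps the sum lay that near the barrier at ωB97M-V/def2-TZVP. For this step too the sum came within the allowance: 7.8 kcal/mol, 0.1 kcal/mol from its barrier at ωB97M-V/def2-TZVP; without the median added the miss is 0.9 kcal/mol; this step is itself among the 31 steps counted.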